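Which bonds break and which bonds change their order in `O=[C:8]1[O:7][CH2:1][C@H:3]1c1ccccn1>>O=[C:8]=[O:7].c1ccc([CH:3]=[CH2:1])nc1`? Two bonds break, C3-C8 and C1-O7. Two others stay in place and rise to double bonds, C3-C1 and O7-C8. No new link appears between atoms that stand apart in the reactant.

What does the reactant look like around these bonds? `O=[C:8]1[O:7][CH2:1][C@H:3]1c1ccccn1` contains a four-membered ring of three carbons and one oxygen, walked round as C8, O7, C1, C3. C8 is a carbonyl carbon: it holds a double bond to an oxygen outside the ring and single bonds to O7 and C3. C1 is a methylene group between O7 and C3. C3 carries one hydrogen and a six-membered ring with one nitrogen, attached at the ring carbon next to that nitrogen, and it is the one stereocentre of the molecule.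

How do the two breaking bonds lie in that ring? C3-C8 and C1-O7 share no atom, and each of the four ring atoms holds one of them. Cutting both leaves two fragments: C8 with its two oxygens, and C1 with C3 and the six-membered ring.

What becomes of each fragment? The fragment around C8 is `O=[C:8]=[O:7]`, carbon dioxide, with C8 doubly bonded to both oxygens. The other is `[CH2:1]=[CH:3]c1ccccn1`: C3 and C1 are the two carbons of the vinyl group, with C1 as its methylene end and C3 bonded to the six-membered ring. C3 now has three neighbours, a hydrogen, C1 and the six-membered ring, and its stereocentre is gone. No bond of the six-membered ring changes, and the hydrogens on C1 and C3 stay on those atoms.

Energies are electronic, at B3LYP-D3(BJ)/def2-SVP; the barrier is counted from the minimum at the reactant end of the path; each number in a solvent rests on single points at the gas-phase geometries and is set against the gas phase; 0.5 kcal/mol or less counts as about the same. The calculation finds a barrier of 36.6 kcal/mol in the gas phase for this cleavage of the ring.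

In acetonitrile the conductor-like model lowers the barrier by 0.5 kcal/mol and SMD lowers it by 0.3 kcal/mol: both count as about the same as in the gas phase. In toluene the conductor-like model lowers the barrier by 0.1 kcal/mol and SMD leaves it unchanged to the tenth of a kcal/mol: both count as about the same as in the gas phase. In the conductor-like model the barrier comes out about the same in acetonitrile and in toluene: 0.4 kcal/mol apart.

Charges are IAO charges. The labelled atoms are C1, C3, O7 and C8, the four atoms of the ring as drawn in the reactant: C3-C8 and C1-O7 break at them, and C3-C1 and O7-C8 rise to double bonds. Signs aside, the labelled atoms bear 0.25 e more charge at the transition state than at the reactant end of the path. Of every 100 steps computed alike whose labelled atoms bear over 0.10 e more charge, signs aside, at the transition state, acetonitrile in the conductor-like model lowers the barrier in 62, leaves it about the same in 21 and raises it in 17: this step is one of the 21 with about the same barrier; in SMD acetonitrile leaves this step's barrier about the same.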